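Five atoms make up the ring at the transition state of `CC(C)O[C:2](=[CH2:3])[CH2:6][Se@:4](C)=[O:8]>>CC(C)O[C:2]([CH2:3][O:8][Se:4]C)=[CH2:6]`: C3, C2, C6, Se4 and O8. As drawn, from left to right, this step is a [2,3]-sigmatropic rearrangement of an allylic sulfoxide or selenoxide (the Mislow-Evans type).

What has to be read off the drawing? In the reactant, C2 carries the isopropoxy group and a double bond to C3, C6 links C2 to Se4, and Se4 holds a methyl group and O8. In the product, O8 is bonded to C3, and Se4 keeps its methyl group and is bonded to O8. C3-O8 forms and C6-Se4 breaks. C2-C6 rises to a double bond, C3-C2 drops to a single bond, and Se4-O8 drops to a single bond.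

What has to be known before any energy is quoted? First, where the geometries come from. The saddle point and the minima on both sides were optimised at B3LYP-D3(BJ)/def2-SVP, and every other level here is a single point on those geometries. Here the level is B3LYP-D3(BJ)/def2-SVP in the gas phase, energies are told in electronic energy and a barrier is measured from the reactant at its lowest located minimum, save where something else is named.

How high is the saddle point, and where does the product end up? The calculation finds a 13.2 kcal/mol barrier in electronic energy above the reactant at its lowest located minimum at B3LYP-D3(BJ)/def2-SVP in the gas phase. For the step as drawn it has a -16.5 kcal/mol reaction energy in electronic energy between the reactant and the product, each at its lowest located minimum at B3LYP-D3(BJ)/def2-SVP in the gas phase.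

How far do these numbers differ from level to level? Start with B3LYP/6-31G(d). On those geometries the energies yield a 13.6 kcal/mol barrier in electronic energy above the reactant at its lowest located minimum at B3LYP/6-31G(d)//B3LYP-D3(BJ)/def2-SVP in the gas phase. The product side comes with a -18.1 kcal/mol reaction energy in electronic energy between the reactant and the product, each at its lowest located minimum at B3LYP/6-31G(d)//B3LYP-D3(BJ)/def2-SVP in the gas phase. How large is the shift? With B3LYP-D3(BJ)/def2-SVP as the reference, B3LYP/6-31G(d)//B3LYP-D3(BJ)/def2-SVP moves the barrier, counted from the reactant at its lowest located minimum, by no more than 0.4 kcal/mol, in electronic energy in the gas phase: the two values count as about the same.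

Next stands B3LYP-D3(BJ)/6-31G(d). Its computed values are a 13.1 kcal/mol barrier in electronic energy above the reactant at its lowest located minimum at B3LYP-D3(BJ)/6-31G(d)//B3LYP-D3(BJ)/def2-SVP in the gas phase and then a -15.8 kcal/mol reaction energy in electronic energy between the reactant and the product, each at its lowest located minimum at B3LYP-D3(BJ)/6-31G(d)//B3LYP-D3(BJ)/def2-SVP in the gas phase. And the shift here? With B3LYP-D3(BJ)/def2-SVP as the reference, B3LYP-D3(BJ)/6-31G(d)//B3LYP-D3(BJ)/def2-SVP moves the barrier, counted from the reactant at its lowest located minimum, by no more than 0.1 kcal/mol, in electronic energy in the gas phase: the two values count as about the same.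

What does a level with another name give? Take M06-2X/6-31G(d). On the same geometries the energies return a 19.2 kcal/mol barrier in electronic energy above the reactant at its lowest located minimum at M06-2X/6-31G(d)//B3LYP-D3(BJ)/def2-SVP in the gas phase. For the product they return a -21.0 kcal/mol reaction energy in electronic energy between the reactant and the product, each at its lowest located minimum at M06-2X/6-31G(d)//B3LYP-D3(BJ)/def2-SVP in the gas phase. Against the reference, what is the difference? With B3LYP-D3(BJ)/def2-SVP as the reference, M06-2X/6-31G(d)//B3LYP-D3(BJ)/def2-SVP gives a barrier, counted from the reactant at its lowest located minimum, that is 6.0 kcal/mol higher, in electronic energy in the gas phase.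

One name remains to be checked, ωB97X-D/def2-SVP. On those geometries the energies bring a 20.3 kcal/mol barrier in electronic energy above the reactant at its lowest located minimum at ωB97X-D/def2-SVP//B3LYP-D3(BJ)/def2-SVP in the gas phase. The step as drawn then has a -18.1 kcal/mol reaction energy in electronic energy between the reactant and the product, each at its lowest located minimum at ωB97X-D/def2-SVP//B3LYP-D3(BJ)/def2-SVP in the gas phase. What is the shift this time? With B3LYP-D3(BJ)/def2-SVP as the reference, ωB97X-D/def2-SVP//B3LYP-D3(BJ)/def2-SVP gives a barrier, counted from the reactant at its lowest located minimum, that is 7.1 kcal/mol higher, in electronic energy in the gas phase. Outside that comparison, ωB97M-V/def2-TZVP, which benchmarks usually find more accurate, gives this step a reaction energy of -13.4 kcal/mol on the same geometries.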